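Student: In `[H]/[N:7]=[C:8](\C)C(C)(C)[C:2](C)([OH:3])[CH3:5]>>CC(C)([C:8](C)([NH2:7])[CH3:5])[C:2](C)=[O:3]`, is the carbon of the migrating methyl group most negative at the transition state, of the three places on the path?

Tutor: As drawn, the reactant is a tertiary alcohol joined through a quaternary carbon to an imine, and the product is a ketone with a tertiary amine carbon bearing an amino group. C5-C8 forms, N7-H3 forms, C2-C5 breaks, O3-H3 breaks.

The IAO charges on the named atoms, at B3LYP-D3(BJ)/def2-SVP, in e, each at the reactant end of the path, at the transition state and at the product end: C5 -0.40, -0.58, -0.40; C2 0.25, 0.33, 0.38; O3 -0.58, -0.55, -0.41; H3 0.32, 0.28, 0.24; N7 -0.43, -0.40, -0.56; C8 0.21, 0.26, 0.16.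

C5 is the methyl carbon that sits on the carbinol carbon in the reactant and on the amine-bearing carbon in the product, and at the transition state C5 is more negative than at the reactant end of the path, by 0.18 e, and than at the product end, by 0.18 e. Signs left aside, there is more charge on the named atoms at the transition state than at the reactant end of the path or at the product end.

The Wiberg bond orders (IAO basis, at B3LYP-D3(BJ)/def2-SVP) of the bonds that change, again at the reactant end of the path, the transition state and the product end: C5-C8 0.00, 0.27, 0.99; N7-H3 0.12, 0.75, 0.89; C2-C5 0.99, 0.43, 0.00; O3-H3 0.76, 0.14, 0.03; C2-O3 0.98, 1.49, 1.85; C8-N7 1.90, 1.45, 1.01.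

O3-H3 is the hydroxyl bond of the alcohol, and C5-C8 joins the methyl carbon to the former imine carbon; of the bonds that form or break, O3-H3, which breaks, has come furthest at the transition state, 84% of its change in bond order, and C5-C8, which forms, least, 27%. The synchronicity at the transition state is 0.78: it is counted only over the bonds that form or break (C5-C8, N7-H3, C2-C5 and O3-H3), not over those that only change their order, and 1 would mean that all of them have gone through the same share of their change in bond order.

At C5 end two of the changing bonds, one to the carbinol carbon C2 and one to the imine carbon C8. The Wiberg orders of an atom's own changing bonds, summed at the reactant end of the path, then at the transition state, then at the product end: C5 (C5-C8 and C2-C5): 0.99, 0.70, 0.99, with its lowest value at the transition state. Lowest at the transition state, by 0.10 or more against both ends, in 95, neither lowest nor highest by that much in 5, highest in 0: that is how the sum of the orders of an atom's changing bonds stands in every 100 named atoms, in the steps computed for this set as this one was, that have two or more such bonds and are more negative at the transition state than at either end of the path; C5 is among the 95 with the lowest sum at the transition state.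

The reacting atoms, from the hydroxyl hydrogen round through the methyl carbon, form a ring of six atoms at the transition state. For this passage of the methyl group and the hydrogen H3 the calculation gives a barrier of 60.6 kcal/mol in electronic energy above the minimum at the reactant end of the path at ωB97M-V/def2-TZVP//B3LYP-D3(BJ)/def2-SVP in the gas phase.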